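The forecaster had the two structures, the list of bonds that change, the level and the medium. It saw none of the calculation's numbers. So what was on the page? The reaction as drawn is `CC(=O)[C:6](C)=[CH2:3].C[CH:2](C)[CH3:7]>>C[C:2](C)=[CH2:7].CC(=O)[CH:6](C)[CH3:3]`. Partner A is `C[CH:2](C)[CH3:7]`, which bears C2, C7, H2 and H7, and partner B is `[CH2:3]=[C:6](C)C(C)=O`, which bears C3 and C6.

What can anyone read off these drawings? H2 stands on C2, the carbon that carries the three methyl groups, and H7 stands on C7, one of those methyl carbons. On the product side the former H2 stands on C6, the carbon that bears the acetyl and methyl groups, and the former H7 stands on C3, the methylene end. C2-H2 and C7-H7 break, while H2-C6 and H7-C3 form. C2-C7 rises to a double bond and C6-C3 drops to a single bond. The atoms C2, H2, C6, C3, H7 and C7 make up a ring of six atoms at the transition state. The drawings leave open the height of the pass and the shape of the saddle point.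

The forecaster reasoned that the two sides would lie close in energy. It argued that taking two hydrogens from partner A would cost roughly what saturating the conjugated double bond of partner B would return. It concluded that the transition state would be central, with breaking and forming bonds stretched to comparable degrees. The forecaster reasoned that the transfer would be costly because sigma and pi bonds would reorganize at once with poor overlap. It expected the tertiary site at C2 to lower the cost. It expected the acetyl group on C6 to help as well. The forecaster thought that polar help would stay weak because H2 would land on the less electrophilic carbon C6. The forecaster concluded with one figure for the barrier. It expected C7-H7 to be stretched at the transition state. It expected H2-C6 to be still somewhat long. It guessed one length for each of these two bonds.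

Each of these items now needs its own number. Does the path pause anywhere between the two sides? The path has a single stage. Before any height can be quoted, the scale has to be named. The level is ωB97M-V/def2-TZVP//B3LYP-D3(BJ)/def2-SVP in the gas phase and the energies are given in electronic energy, unless something else is named; a barrier is counted from the separated molecules. What separates the two sides at their ends? The calculation has a 0.8 kcal/mol reaction energy in electronic energy between the separate, relaxed molecules of the two sides at ωB97M-V/def2-TZVP//B3LYP-D3(BJ)/def2-SVP in the gas phase.

How high is the pass? With the saddle point and the minima on both sides kept as optimised at B3LYP-D3(BJ)/def2-SVP, the barrier in electronic energy above the separated molecules in the gas phase comes to 39.6 kcal/mol at B3LYP-D3(BJ)/def2-SVP, 49.0 kcal/mol at M06-2X/def2-TZVP and 49.5 kcal/mol at ωB97M-V/def2-TZVP. The blind forecast of 47.0 kcal/mol for the barrier in electronic energy above the separated molecules at ωB97M-V/def2-TZVP//B3LYP-D3(BJ)/def2-SVP in the gas phase was 2.5 kcal/mol too low.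

What does each molecule pay for its shape at the saddle point? The electronic distortion energy of partner B at B3LYP-D3(BJ)/def2-SVP in the gas phase, 18.5 kcal/mol, is smaller than that of partner A, 57.6 kcal/mol. And what do the two bent molecules get back from each other? The calculation finds an electronic interaction energy of -36.4 kcal/mol between the two distorted partners at the transition state at B3LYP-D3(BJ)/def2-SVP in the gas phase.

Which orbital pairing across the ring lies closer? The gap from the HOMO of partner B to the LUMO of partner A at B3LYP-D3(BJ)/def2-SVP, 8.2 eV, is larger than the gap from the HOMO of partner A to the LUMO of partner B at B3LYP-D3(BJ)/def2-SVP, 7.2 eV. The pair in question consists of the HOMO of partner A at -8.7 eV at B3LYP-D3(BJ)/def2-SVP and the LUMO of partner B at -1.5 eV at B3LYP-D3(BJ)/def2-SVP.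

The next questions need a measure, and it has to be stated. The bond orders are of Wiberg's kind, in the IAO basis and the charges are IAO charges, at B3LYP-D3(BJ)/def2-SVP. How much crosses from one molecule to the other? Partner A has given up 0.21 e of charge at the transition state, and partner B has taken up 0.21 e of charge at the transition state. Two single atoms can be checked as well. The methylene end of partner B goes from -0.24 e on C3 at the reactant end of the path to -0.34 e on C3 at the transition state. On partner A the methyl carbon goes from -0.38 e on C7 at the reactant end of the path to -0.31 e on C7 at the transition state.

Now the ring itself, one bond at a time. Take the bond arriving on C6. The saddle point has an H2-C6 distance of 1.50 Å, on the way to an H2-C6 distance of 1.11 Å at the product end of the path. The blind forecast of 1.42 Å for H2-C6 at the transition state was 0.08 Å too short, which counts as a hit.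

The bond that opens on the methyl carbon is the next to ask about. The path takes it from a C7-H7 distance of 1.10 Å at the reactant end of the path to a C7-H7 distance of 1.50 Å at the transition state. The forecast of 1.38 Å for C7-H7 was 0.12 Å too short.

Two bonds of the ring remain to be measured. H7-C3 at the transition state, 1.26 Å, and C2-H2, 1.28 Å, are about the same.

Lengths of separate bonds give only part of what is needed. What has to be known now is how far each bond has travelled between its two ends. Start with the bond orders of the two forming bonds: the bond order of H2-C6 at the transition state, 0.34, is smaller than that of H7-C3, 0.60. For the two breaking bonds, the bond order of C7-H7 at the transition state, 0.36, is smaller than that of C2-H2, 0.55. The two carbon-carbon bonds of the ring need a look too, and the optimised structure has a C2-C7 bond order of 1.30 at the transition state and a C6-C3 bond order of 1.25.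

Counted as a share of each bond's whole change, H2-C6 stands at 37% of its change in bond order, and H7-C3 stands at 62% of its change in bond order. On the breaking side, C2-H2 stands at 41% of its change in bond order, and C7-H7 stands at 63% of its change in bond order. On average the four forming and breaking bonds stand at 51% of their change in bond order, with a synchronicity of 0.84 at the transition state. The blind forecast that the transition state would be central holds: this is a central transition state.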